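`O[c:8]1[c:1](O)[c:4](O)[nH][cH:9]1`

Which bonds have to be made and broken among C4-C9, C4-C1, C1-C8 and C8-C9 in the step `O[c:8]1[c:1](O)[c:4](O)[nH][cH:9]1>>O[C:8]1=[C:1](O)[C@:4]2(O)N[C@H:9]12`, and what margin goes with its barrier? In this step a carbon-carbon bond forms, an aromatic carbon-carbon bond becomes a double bond, two aromatic carbon-carbon bonds become single bonds and two aromatic carbon-nitrogen bonds become single bonds; the steps of its class, steps that start from one molecule, taken from two public data sets and computed anew, all share this pattern of bonds between the same elements. The sorting looks at the changing bonds and at which of them share an atom, at nothing beyond in the molecule; the members hold up to 9 non-hydrogen atoms.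

The reactant is one molecule, a five-membered pyrrole ring built from C8, C1, C4, the nitrogen and C9. The nitrogen carries a hydrogen. Hydroxy groups sit on the three neighbouring carbons C8, C1 and C4, and C9 carries a hydrogen. C4 and C9 are both joined to the nitrogen, with no bond between them as drawn. C4-C9 forms, and it is the one new bond of the step. No bond breaks as drawn. C1-C8 rises to a double bond. C4-C1 drops to a single bond, and C8-C9 drops to a single bond. The product is a fused bicycle with C4-C9 as the shared edge of two new rings: a three-membered ring of C4, the nitrogen and C9, and a four-membered ring of C4, C1, C8 and C9. C4 now bears its hydroxy group, the nitrogen, C1 and C9, and C9 bears its hydrogen, the nitrogen, C8 and C4. The hydroxy groups on C1 and C8 now stand on the two ends of the double bond.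

Measured from the minimum at the reactant end of the path, the two barriers share one level, B3LYP-D3(BJ)/def2-SVP, which also gave geometries and harmonic frequencies; the gas counts as ideal, 1 atm, 298.15 K; in this class one molecule passes through the saddle point. From electronic to Gibbs free energy a barrier adds three changes: zero-point energy, thermal enthalpy, and entropy times minus the temperature. This step's barrier is 86.9 kcal/mol in electronic energy and 85.1 kcal/mol in free energy: a correction of -1.8 kcal/mol. 58 of this class's steps give a median correction of -1.8 kcal/mol; their middle four fifths span -2.8 kcal/mol to -0.9 kcal/mol; the step told here lies inside that range. With 1.8 kcal/mol taken off, the electronic barrier met the barrier in free energy within 1.0 kcal/mol in at least four of five counted steps; the same serves for a further step of the class. On this step the rule predicts 85.1 kcal/mol, the calculation finds 85.1 kcal/mol, 0.0 kcal/mol away, inside the margin.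

How often such an estimate holds was counted on some computed cases of the class; for further cases it may hold less often.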